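Start with what stands on the reacting atoms. In `CC(C)/[CH:7]=[S+:5]/[O-:4]` an isopropyl group and one hydrogen sit on C7, which is double-bonded to S5. S5 holds a positive formal charge and is joined to O4, which holds a negative one. The row C7, S5, O4 thus offers two ends: a carbon with its isopropyl group and a bare oxygen. In `c1cncc([C:6]#[CH:1])c1` the two carbons of the triple bond differ as well. C6 bears the pyridine ring, and C1 bears only a hydrogen.

Which end goes to which carbon? There are two ways to pair them. On the path named substituted carbon at carbon, C7-C6 and O4-C1 are the new bonds, and the product is `CC(C)[C@H:7]1[S:5][O:4][CH:1]=[C:6]1c1cccnc1`. On this path the isopropyl group and the pyridine ring end up on neighbouring ring atoms. On the path named substituted carbon at oxygen, the pairing is crossed. C7-C1 and O4-C6 are the new bonds, and the product is `CC(C)[C@@H:7]1[CH:1]=[C:6](c2cccnc2)[O:4][S:5]1`, with the pyridine ring on the carbon joined to O4. In both products C7, S5, O4, C1 and C6 make up a five-membered ring. In each, C7-S5 drops to a single bond and C1-C6 drops to a double bond.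

What would one expect from these structures alone? The forecaster reasoned that C7 would be the nucleophilic end of the row (probably a mistake, as in a sulfine that end is usually the oxygen) and that C7 would seek the terminal carbon C1. It thought that the pyridine ring would make C1 the better acceptor and would take up any charge left on C6. It judged that joining C7 to C6 would force two substituted atoms side by side. The forecaster expected that the substituted carbon at oxygen path would have the lower barrier.

Unless something else is named, an energy here is an electronic energy at ωB97M-V/def2-TZVP on geometries from B3LYP-D3(BJ)/def2-SVP in the gas phase, and a barrier is counted from the separated molecules. On the two barriers, the blind forecast that the substituted carbon at oxygen path would have the lower barrier does not hold: the barrier in electronic energy above the separated molecules at ωB97M-V/def2-TZVP//B3LYP-D3(BJ)/def2-SVP in the gas phase on the substituted carbon at carbon path, 21.3 kcal/mol, and that on the substituted carbon at oxygen path, 20.7 kcal/mol, are about the same.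

How wide is the gap between them? The barrier in electronic energy above the separated molecules at ωB97M-V/def2-TZVP//B3LYP-D3(BJ)/def2-SVP in the gas phase of the substituted carbon at oxygen path and that of the substituted carbon at carbon path lie 0.6 kcal/mol apart, which counts as about the same. The substituted carbon at oxygen path and the substituted carbon at carbon path lie too close to name a winner.

What do the two saddle points look like? By bond order is meant the Wiberg bond order in the IAO basis, by charge the IAO charge, at B3LYP-D3(BJ)/def2-SVP. Each has a ring of five reacting atoms. The optimised structure of the one shows 2.38 Å for C7-C6 and 1.95 Å for O4-C1 at the transition state of the substituted carbon at carbon path. Its rival shows 2.08 Å for C7-C1 and 2.48 Å for O4-C6 at the transition state of the substituted carbon at oxygen path. At the transition state of the substituted carbon at oxygen path, C7-C1 is further along than O4-C6. And how far has each come along its path as a whole? The transition state is early in both paths.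

Where does the charge sit at these saddle points? Begin with the two ends of the row. The charge on O4 at the transition state of the substituted carbon at carbon path, -0.66 e, is more positive than that at the transition state of the substituted carbon at oxygen path, -0.74 e. The charge on C7 at the transition state of the substituted carbon at carbon path, -0.26 e, and that at the transition state of the substituted carbon at oxygen path, -0.27 e, are about the same. Next come the two carbons of the former triple bond. One saddle point carries -0.10 e on C6 at the transition state of the substituted carbon at carbon path and -0.09 e on C1. The other carries -0.23 e on C1 at the transition state of the substituted carbon at oxygen path and 0.03 e on C6.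

What of the two products? The reaction energy in electronic energy between the separate, relaxed molecules of the two sides at ωB97M-V/def2-TZVP//B3LYP-D3(BJ)/def2-SVP in the gas phase on the substituted carbon at carbon path, -52.5 kcal/mol, is higher than that on the substituted carbon at oxygen path, -54.3 kcal/mol.

Last comes a second pair of barriers. The barrier in electronic energy above the separated molecules at B3LYP-D3(BJ)/def2-SVP in the gas phase on the substituted carbon at carbon path, 9.7 kcal/mol, and that on the substituted carbon at oxygen path, 9.5 kcal/mol, are about the same.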